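Here is the step on the board, and we read it from the left: `FC(F)(F)[N+:4]#[C-:10].CO[c:2]1[n:6][n:7][c:11](OC)[n:1][n:5]1>>CO[C@:2]12/[C:10](=[N:4]\C(F)(F)F)[C@:11](OC)([N:7]=[N:6]1)[N:1]=[N:5]2`. Two bonds have to be made, C10-C2 and C10-C11, and both end on C10, the carbon with the formal negative charge on the left. Nothing on the drawing has to break outright. What changes is the order of bonds that stay. The six-membered ring of the tetrazine holds two carbons, C2 and C11, each with a methoxy group, and four nitrogens, N5, N6, N7 and N1. Around that ring, C2-N5, C2-N6, N1-C11 and C11-N7 drop to a single bond, and N5-N1 and N7-N6 rise to a double bond. C10-N4, triple on the left, stands double on the right, with the trifluoromethyl group on N4.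

The step drawn here, read from left to right, is a [4+1] cycloaddition of an isocyanide to a 1,2,4,5-tetrazine.

Let us count the links in the product: C2 and C11 are joined by three bridges, C10 alone, N6 with N7, and N5 with N1.

Three questions go on the board. How high does the saddle point stand? Where do the two sides lie relative to each other? And how far do these numbers differ from level to level?

The saddle point and the minima on both sides are optimised at B3LYP-D3(BJ)/def2-SVP in the gas phase, and we begin there. Every other level on our list is a single point on those geometries. Energies are given in electronic energy at B3LYP-D3(BJ)/def2-SVP in the gas phase and a barrier is counted from the separated molecules, unless something else is named. For the step on the board, the calculation gives a barrier of 18.6 kcal/mol above the separated molecules, in electronic energy at B3LYP-D3(BJ)/def2-SVP in the gas phase. Between the two sides we have a reaction energy that comes to -1.6 kcal/mol between the separate, relaxed molecules of the two sides, in electronic energy at B3LYP-D3(BJ)/def2-SVP in the gas phase.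

We keep the basis set and turn to B3LYP/def2-SVP. The saddle point now stands at a barrier of 24.4 kcal/mol above the separated molecules, in electronic energy at B3LYP/def2-SVP//B3LYP-D3(BJ)/def2-SVP in the gas phase. For the two sides we write down a reaction energy that comes to 4.9 kcal/mol between the separate, relaxed molecules of the two sides, in electronic energy at B3LYP/def2-SVP//B3LYP-D3(BJ)/def2-SVP in the gas phase. Set against B3LYP-D3(BJ)/def2-SVP, B3LYP/def2-SVP//B3LYP-D3(BJ)/def2-SVP raises the barrier, counted from the separated molecules, by 5.8 kcal/mol; both barriers are in electronic energy in the gas phase.

Two levels remain, and both carry the other basis set on our list. Let us take PBE0-D3(BJ)/def2-TZVP next. Its saddle point comes out with a barrier of 16.3 kcal/mol above the separated molecules, in electronic energy at PBE0-D3(BJ)/def2-TZVP//B3LYP-D3(BJ)/def2-SVP in the gas phase. Beside it on the board goes a reaction energy that comes to -7.8 kcal/mol between the separate, relaxed molecules of the two sides, in electronic energy at PBE0-D3(BJ)/def2-TZVP//B3LYP-D3(BJ)/def2-SVP in the gas phase. Set against B3LYP-D3(BJ)/def2-SVP, PBE0-D3(BJ)/def2-TZVP//B3LYP-D3(BJ)/def2-SVP lowers the barrier, counted from the separated molecules, by 2.3 kcal/mol; both barriers are in electronic energy in the gas phase.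

That leaves ωB97X-D/def2-TZVP. For the saddle point we now note a barrier of 24.0 kcal/mol above the separated molecules, in electronic energy at ωB97X-D/def2-TZVP//B3LYP-D3(BJ)/def2-SVP in the gas phase. The two sides receive a reaction energy that comes to -1.2 kcal/mol between the separate, relaxed molecules of the two sides, in electronic energy at ωB97X-D/def2-TZVP//B3LYP-D3(BJ)/def2-SVP in the gas phase. Set against B3LYP-D3(BJ)/def2-SVP, ωB97X-D/def2-TZVP//B3LYP-D3(BJ)/def2-SVP raises the barrier, counted from the separated molecules, by 5.4 kcal/mol; both barriers are in electronic energy in the gas phase.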